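`COC(OC)[CH2:7][C:3](C)(C)[S@:4](C)=[O:1]`

Which of H7-O1, H7-C7 and C3-S4 have to be made, and which broken, in `COC(OC)[CH2:7][C:3](C)(C)[S@:4](C)=[O:1]>>COC(OC)[CH:7]=[C:3](C)C.C[S:4][OH:1]`?

The step drawn here, read from left to right, is a sulfoxide syn elimination.

What is the starting molecule? `COC([CH2:7][C:3](C)(C)[S@:4](C)=[O:1])OC` is a single open chain. Its sulfur, S4, bears a methyl group, the doubly bonded oxygen O1 and the carbon C3, and it is a stereocentre as drawn. C3 is a quaternary carbon, joined to two methyl groups, to S4 and to C7. C7 is a methylene carbon: one of its two hydrogens is H7, and its other carbon neighbour is an acetal carbon with two methoxy groups.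

What do the bonds do? H7-O1 forms and H7-C7 breaks, which hands H7 from carbon to the sulfoxide oxygen. C3-S4 breaks, which parts the sulfur from the carbon chain. C7-C3 rises to a double bond, and S4-O1 drops to a single bond.

What is new on the right? Two molecules stand there. `COC([CH:7]=[C:3](C)C)OC` is an alkene: C7 now bears one hydrogen and the acetal carbon, C3 two methyl groups. `C[S:4][OH:1]` is a sulfenic acid: S4 bears the methyl group and O1, and O1 bears the former H7.

B3LYP-D3(BJ)/def2-SVP, gas phase, for energies, geometries and harmonic frequencies alike; in this class one molecule passes through the saddle point, and both barriers count from the reactant at its lowest located minimum.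

The energy that vibrations keep at absolute zero, the zero-point energy, differs between starting point and saddle point: that difference is added to the electronic barrier.

This step's barrier: 21.3 kcal/mol in electronic energy, 17.6 kcal/mol with zero-point energy; the correction is -3.7 kcal/mol.

Four in five corrections among 127 counted steps of this class fall between -4.3 kcal/mol and -3.6 kcal/mol; the median is -3.9 kcal/mol; the step told here lies inside that range.

Once 3.9 kcal/mol was taken off, the electronic barrier came within the margin, 0.4 kcal/mol, of the barrier with zero-point energy in at least four of five counted steps; estimate a further step likewise.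

The rule's answer for this step is 17.4 kcal/mol, the calculated barrier 17.6 kcal/mol; they part by 0.2 kcal/mol: inside the margin. This step's electronic barrier is better taken from ωB97M-V/def2-TZVP, which on the same geometries gives 33.0 kcal/mol.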